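`CCC[C:9]#[N+:4][S-:1].NC(=O)[CH:5]=[CH2:7]>>CCC[C:9]1=[N:4][S:1][C@H:5](C(N)=O)[CH2:7]1`

`Fc1ccccc1[C:9]#[N+:4][S-:1].NC(=O)[CH:5]=[CH2:7]>>NC(=O)[C@@H:5]1[S:1][N:4]=[C:9](c2ccccc2F)[CH2:7]1`

The two reactions shown share their class: either one, taken from left to right as drawn, is a 1,3-dipolar cycloaddition of a nitrile sulfide to an alkene.

The propyl member and the 2-fluorophenyl member have one left-hand partner in common, an alkene whose C5 carries a primary amide group and whose C7 is a methylene end. The other left-hand partner in each is a nitrile sulfide, a chain of three atoms in which C9 is triple-bonded to N4 and N4 is singly bonded to S1, with a formal positive charge on N4 and a formal negative charge on S1. The right-hand side of each reaction is a single molecule with a five-membered ring. That ring runs through S1, N4, C9, C7 and C5. It holds two bonds that the left-hand side lacks, C9-C7 and S1-C5, between the same labelled atoms in both reactions. C7-C5, a double bond on the left, is a single bond on the right; C9-N4, a triple bond on the left, is a double bond on the right, and the formal charges are gone. No bond is lost outright. The one group that is changed stands on C9: a propyl group in the propyl member, a 2-fluorophenyl group in the 2-fluorophenyl member. On both sides it is bonded directly to C9, an atom whose bonds change, and on the right-hand side C9 is a member of the new ring. In the 2-fluorophenyl group the fluorine stands on the phenyl carbon next to the one attached to C9.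

For both members the reaction energy is taken between the separate, relaxed molecules of the two sides, right-hand side less left-hand side; neither the kind of energy nor the medium changes: each number is an electronic reaction energy in the gas phase; lower means more negative or less positive, and a lower member is named only where the two differ by more than 1.0 kcal/mol; the four numbers rest on the structures optimised at B3LYP-D3(BJ)/def2-SVP.

The propyl member has a reaction energy of -46.4 kcal/mol at B3LYP-D3(BJ)/def2-SVP, the 2-fluorophenyl member one of -46.2 kcal/mol: too close to call, the difference being 0.2 kcal/mol.

The propyl member's reaction energy at ωB97M-V/def2-TZVP amounts to -52.2 kcal/mol, the 2-fluorophenyl member's to -53.8 kcal/mol: a difference of 1.6 kcal/mol, and the 2-fluorophenyl member lies lower.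

The 2-fluorophenyl member's reaction energy less the propyl member's equals the energy of an exchange on paper, in which the 2-fluorophenyl member's reaction runs forwards and the propyl member's backwards.

Between B3LYP-D3(BJ)/def2-SVP and ωB97M-V/def2-TZVP the shifts in reaction energy are -5.8 kcal/mol for the propyl member, -7.6 kcal/mol for the 2-fluorophenyl member: the difference goes from +0.2 kcal/mol to -1.6 kcal/mol, a change of 1.8 kcal/mol.

From 621 reactions of this class 1,131 pairs were formed and counted: one reaction energy shifts by 7.4 kcal/mol and a pair's difference by 0.5 kcal/mol (median sizes); in eight pairs out of ten the difference changes by 1.1 kcal/mol at most; a lower member is named at B3LYP-D3(BJ)/def2-SVP in 879 pairs; at ωB97M-V/def2-TZVP that member stays lower in 798, gives way in none, and the call is too close in 81; this pair is one of the pairs counted for the class.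

Given a further pair from this class, the difference at B3LYP-D3(BJ)/def2-SVP is kept as the estimate at ωB97M-V/def2-TZVP, with 1.1 kcal/mol either way covering eight cases out of ten; in 798 of the 879 ranked pairs the lower member stays the same; single reaction energies are shifted at least twice as much, 7.4 kcal/mol against 0.5 kcal/mol in the median; the accuracy of either level is not what these counts test.

The rule, applied to this pair, misses by 1.8 kcal/mol, outside the 1.1 kcal/mol allowed; at B3LYP-D3(BJ)/def2-SVP no lower member can be named, while at ωB97M-V/def2-TZVP the 2-fluorophenyl member lies lower.

How often such an estimate holds was counted on some computed cases of the class; for further cases it may hold less often.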